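`c1cc([C@H:9]2[CH:1]=[CH:3][CH2:7][N:6]=[N:2]2)co1`

Start at the reacting atoms: C9 carries a furan ring, joined through a beta carbon of the furan, and one hydrogen, while C7 at the other end of the reacting set carries two hydrogens. The step as drawn: `c1cc([C@H:9]2[CH:1]=[CH:3][CH2:7][N:6]=[N:2]2)co1>>c1cc(/[CH:9]=[CH:1]/[CH:3]=[CH2:7])co1.[N:2]#[N:6]`. The step drawn here, read from left to right, is a retro-Diels-Alder loss of dinitrogen from a 3,6-dihydropyridazine to a diene.

The reactant `[CH:3]1=[CH:1][C@H:9](c2ccoc2)[N:2]=[N:6][CH2:7]1` is a six-membered ring of four carbons and two nitrogens. Walking round it: C9 is bonded to N2 and to C1, C1 and C3 share the ring's carbon-carbon double bond, C3 is bonded to C7, C7 is bonded to N6, and N6 and N2 share a nitrogen-nitrogen double bond that brings the walk back to C9. C1 and C3 each bear one hydrogen. C7 is a ring methylene. The two nitrogens bear nothing beyond their ring bonds, and each has one carbon neighbour: N2 has C9, N6 has C7. C9 is the stereocentre of the reactant, and it is drawn with a defined configuration. Note that C9 and C7 each sit next to one end of the ring's carbon-carbon double bond.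

Now the changes. C9-N2 breaks, and C7-N6 breaks in the same step. N6-N2 rises to a triple bond. C9-C1 rises to a double bond, C3-C7 rises to a double bond, and C1-C3 drops to a single bond. The furan ring keeps all its bonds as drawn. Out come dinitrogen `N#N` and the open-chain diene `[CH2:7]=[CH:3]/[CH:1]=[CH:9]/c1ccoc1`, where C9 now bears the furan ring, one hydrogen and a trans double bond to C1, and C7 is a terminal methylene.

Barriers from the reactant at its lowest located minimum, in electronic energy, in the gas phase, on geometries optimised at B3LYP-D3(BJ)/def2-SVP. This step's barrier reads 5.8 kcal/mol at B3LYP-D3(BJ)/def2-SVP and 4.1 kcal/mol at B3LYP-D3(BJ)/def2-TZVP, a move by -1.7 kcal/mol. Among the 326 steps of its class computed alike the median move is -1.7 kcal/mol; between -2.0 kcal/mol and -1.2 kcal/mol lie eight of ten: this step lies inside that span. For a next step of this class computed alike: add the class's median to the barrier at B3LYP-D3(BJ)/def2-SVP and allow for 0.5 kcal/mol: so near the sum came to the barrier at B3LYP-D3(BJ)/def2-TZVP in eight of ten or more of these steps. Held against this step: the sum, 4.1 kcal/mol, lies 0.0 kcal/mol from the barrier at B3LYP-D3(BJ)/def2-TZVP, 4.1 kcal/mol: inside the allowance.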